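`c1ccc([C:4]#[N+:3][S-:2])cc1.[CH2:6]=[CH2:7]>>c1ccc([C:4]2=[N:3][S:2][CH2:7][CH2:6]2)cc1` and `[CH:4]#[N+:3][S-:2].[CH2:6]=[CH2:7]>>[CH:4]1=[N:3][S:2][CH2:7][CH2:6]1`.

The two reactions drawn here belong to one class: read from left to right, each is a 1,3-dipolar cycloaddition of a nitrile sulfide to an alkene.

Both reactions share the same alkene partner, ethene, whose two methylene ends are C6 and C7 and whose double bond is C6-C7. Both also share the reacting chain of the nitrile sulfide: C4 is triply bonded to N3, and N3 is singly bonded to S2, with a formal positive charge on N3 and a formal negative charge on S2. In the phenyl member and in the hydrogen member alike, two bonds form, C4-C6 and S2-C7, and none breaks as drawn. C6-C7 drops to a single bond, and C4-N3, triple on the left of the arrow, stands double on the right. The one group that differs sits on C4, itself an atom that forms a new bond: the phenyl member carries a phenyl ring there, joined through one of its carbons, and the hydrogen member carries a hydrogen atom. Each product is a neutral five-membered ring. Its ring atoms are C4, N3, S2, C7 and C6, in that sequence. The product of the phenyl member keeps the phenyl ring on C4, and the product of the hydrogen member keeps the hydrogen atom on that carbon.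

The two barriers have the same kind of zero: the separated molecules; which barrier is the lower is said only for gaps over 1.0 kcal/mol; both levels use one set of geometries, optimised at B3LYP-D3(BJ)/def2-SVP; the kind of energy and the medium stay the same throughout: electronic energy, in the gas phase. At B3LYP/def2-SVP one finds a barrier of 10.7 kcal/mol for the phenyl member and of 8.2 kcal/mol for the hydrogen member: the two lie 2.5 kcal/mol apart, and the hydrogen member has the lower barrier. At B3LYP-D3(BJ)/def2-SVP the calculation gives 3.9 kcal/mol for the phenyl member and 3.4 kcal/mol for the hydrogen member; the gap, 0.5 kcal/mol, is too close to call. The change from B3LYP/def2-SVP to B3LYP-D3(BJ)/def2-SVP moves the phenyl member's barrier by -6.8 kcal/mol and the hydrogen member's by -4.8 kcal/mol; the gap between the two, counted as the hydrogen member's barrier less the phenyl member's, changes from -2.5 kcal/mol to -0.5 kcal/mol, by 2.0 kcal/mol. Among 522 counted pairs that 364 reactions of the class form, 9.3 kcal/mol is the median size of a barrier's move and 0.6 kcal/mol that of a gap's; eight of ten gaps move by 1.8 kcal/mol or less; among the 317 pairs with a called gap at B3LYP/def2-SVP the order is the same at B3LYP-D3(BJ)/def2-SVP for 227, the other way round for 8 and too close to call for 82; the count takes in this pair too. With a further pair of the class in view, take the gap at B3LYP/def2-SVP as the estimate of the gap at B3LYP-D3(BJ)/def2-SVP, usually to within 1.8 kcal/mol; the barriers themselves move at least twice as far: 9.3 kcal/mol in the median against 0.6 kcal/mol; none of these numbers says how accurate either level is. With 2.0 kcal/mol, the move of this pair's gap lies beyond the allowance of 1.8 kcal/mol; the hydrogen member has the lower barrier at B3LYP/def2-SVP; at B3LYP-D3(BJ)/def2-SVP the two are too close to call.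

How often such an estimate holds was counted on some computed cases of the class; for further cases it may hold less often.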